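Groups at the reacting atoms, as drawn: in methoxyketene, `CO[CH:7]=[C:2]=O`, the methoxy group sits directly on C7, beside one hydrogen. C7 is double-bonded to C2, the central carbon of that ketene, and C2 carries an unlabelled oxygen through a second double bond. In tert-butylketene, `CC(C)(C)C=[C:9]=[O:3]`, the tert-butyl group stands on no reacting atom. It sits on a carbon that also bears one hydrogen and is double-bonded to C9, the central carbon of this ketene, and C9 is double-bonded to O3. That puts the tert-butyl group one atom away from C9.

With the labels on, the whole change reads `CC(C)(C)C=[C:9]=[O:3].CO[CH:7]=[C:2]=O>>CO[C@@H:7]1/[C:9](=C/C(C)(C)C)[O:3][C:2]1=O`. Methoxyketene brings its C7 and C2 to the reaction, and tert-butylketene brings its C9 and O3. C7-C9 forms, joining the methoxy-bearing carbon to the central carbon of the other ketene. C2-O3 forms, joining the central carbon of methoxyketene to the oxygen of tert-butylketene. In the same step C7-C2 drops to a single bond, and C9-O3 drops to a single bond as well.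

The product, `CO[C@H:7]1[C:2](=O)[O:3]/[C:9]1=C\C(C)(C)C`, is a cyclic ester with a four-membered ring. Where everything ends up: the methoxy group is still on C7, which is now a ring carbon with one hydrogen and is drawn as a stereocentre. C2 is the ester carbonyl carbon of the ring, with its unlabelled oxygen still double-bonded outside the ring. O3 is the ring oxygen, bonded to both C2 and C9. C9 keeps its double bond to the carbon with the tert-butyl group, so that double bond now lies outside the ring, and its geometry is defined in the drawing.

A card of this reaction's class is counted over 35 reactions that we have computed ourselves, each with a path that joins its two ends; each is, as drawn, a [2+2] cycloaddition of two ketenes to a 4-alkylidene beta-lactone (the diketene type); all of them pair two monosubstituted ketenes, have an acceptor group, an alkyl group or a group bound through O, N, S or Se as their varied group, and have 11 to 14 non-hydrogen atoms in all. Energies are electronic energies at ωB97M-V/def2-TZVP//B3LYP-D3(BJ)/def2-SVP in the gas phase; a barrier counts from the separated molecules. From 11.2 kcal/mol to 25.5 kcal/mol run the middle eight tenths of the card's barriers; the median of all is 18.5 kcal/mol. How far such an estimate carries, the members show: left out in turn and given the median of the others, they are missed by 4.8 kcal/mol on the mean; for 26% of them the estimate lies within two kcal/mol. Made without this reaction, the estimate is 18.9 kcal/mol. Calculated, the barrier is 15.2 kcal/mol. That lies inside the span of the card's middle eight tenths. At 3.7 kcal/mol too high, the estimate's miss is smaller than the card's mean error of 4.8 kcal/mol. At the saddle point, C7-C9: between 1.63 Å and 1.89 Å in eight of ten of the card's reactions, 1.71 Å by the card's estimate, 1.97 Å in the calculation; C2-O3: between 2.35 Å and 2.48 Å in eight of ten of the card's reactions, 2.41 Å by the card's estimate, 2.35 Å in the calculation. The saddle point is early, judged by how far the bond changes have come.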